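`O=S(=O)(c1ccccc1)/[CH:2]=[CH:4]/[CH:7]=[CH2:8].FC[CH:1]=[O:5]`

Let us begin with what is drawn on the board. On the diene, C2 carries the phenylsulfonyl group, and the other terminus, C8, is a methylene end. In the aldehyde, C1 bears one hydrogen and the fluoromethyl group, and O5 is the carbonyl oxygen. The step in front of us is `O=S(=O)(c1ccccc1)/[CH:2]=[CH:4]/[CH:7]=[CH2:8].FC[CH:1]=[O:5]>>O=S(=O)(c1ccccc1)[C@H:2]1[CH:4]=[CH:7][CH2:8][C@H:1](CF)[O:5]1`.

As drawn, from left to right, this step is a hetero-Diels-Alder reaction of a diene with a heterodienophile.

Reading the two sides, C8-C1 forms and C2-O5 forms, and these new bonds close a ring of six atoms that holds O5. C7-C4 rises to a double bond. C4-C2 drops to a single bond, as do C8-C7 and C1-O5.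

We locate the saddle point and the minima on both sides by optimising at B3LYP-D3(BJ)/def2-SVP, and every other level here is a single point on those geometries. At the saddle point the reacting atoms form a ring of six atoms, and the shape is exo.

Two questions are open. How high is the barrier, and what separates the two sides in energy? And how far do those numbers differ from level to level?

Unless the sentence names something else, read every energy as electronic energy at B3LYP-D3(BJ)/def2-SVP in the gas phase and every barrier as measured from the separated molecules.

The calculation gives the step an 18.3 kcal/mol barrier above the separated molecules, in electronic energy at B3LYP-D3(BJ)/def2-SVP in the gas phase. For the overall change we have a reaction energy that comes to -35.7 kcal/mol between the separate, relaxed molecules of the two sides, in electronic energy at B3LYP-D3(BJ)/def2-SVP in the gas phase.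

Now we hold the basis set and change the functional: what do we get from B3LYP/def2-SVP? This single point yields a 27.0 kcal/mol barrier above the separated molecules, in electronic energy at B3LYP/def2-SVP//B3LYP-D3(BJ)/def2-SVP in the gas phase. The two sides now stand apart by a reaction energy that comes to -27.3 kcal/mol between the separate, relaxed molecules of the two sides, in electronic energy at B3LYP/def2-SVP//B3LYP-D3(BJ)/def2-SVP in the gas phase. From B3LYP-D3(BJ)/def2-SVP to B3LYP/def2-SVP//B3LYP-D3(BJ)/def2-SVP the barrier, counted from the separated molecules, rises by 8.7 kcal/mol; both barriers are in electronic energy in the gas phase.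

Next we return to the original functional and change the basis set: what do we get from B3LYP-D3(BJ)/def2-TZVP? Here we find a 23.8 kcal/mol barrier above the separated molecules, in electronic energy at B3LYP-D3(BJ)/def2-TZVP//B3LYP-D3(BJ)/def2-SVP in the gas phase. The overall change comes out as a reaction energy that comes to -25.0 kcal/mol between the separate, relaxed molecules of the two sides, in electronic energy at B3LYP-D3(BJ)/def2-TZVP//B3LYP-D3(BJ)/def2-SVP in the gas phase. From B3LYP-D3(BJ)/def2-SVP to B3LYP-D3(BJ)/def2-TZVP//B3LYP-D3(BJ)/def2-SVP the barrier, counted from the separated molecules, rises by 5.5 kcal/mol; both barriers are in electronic energy in the gas phase.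

The last level keeps that basis set and changes the functional: what do we get from ωB97M-V/def2-TZVP? On the same geometries we obtain a 25.6 kcal/mol barrier above the separated molecules, in electronic energy at ωB97M-V/def2-TZVP//B3LYP-D3(BJ)/def2-SVP in the gas phase. For the two sides there is a reaction energy that comes to -32.0 kcal/mol between the separate, relaxed molecules of the two sides, in electronic energy at ωB97M-V/def2-TZVP//B3LYP-D3(BJ)/def2-SVP in the gas phase. From B3LYP-D3(BJ)/def2-SVP to ωB97M-V/def2-TZVP//B3LYP-D3(BJ)/def2-SVP the barrier, counted from the separated molecules, rises by 7.3 kcal/mol; both barriers are in electronic energy in the gas phase.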